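The case under discussion is this step: `CC(=O)[C:1]#[N+:9][S-:3].FC(F)(F)/[N:5]=[CH:6]/c1ccccc1>>CC(=O)[C:1]1=[N:9][S:3][C@H:6](c2ccccc2)[N:5]1C(F)(F)F`. On the left partner, C1 carries an acetyl group and is joined to N9, and N9 is joined to the terminal sulfur S3; the drawing puts a formal positive charge on N9 and a formal negative charge on S3. On the right partner, N5 carries a trifluoromethyl group, and C6 carries a hydrogen and a phenyl group. Two bonds form, C1-N5 and S3-C6. N5-C6 drops to a single bond. C1-N9 is drawn triple on the left and double on the right.

The step drawn here, read from left to right, is a 1,3-dipolar cycloaddition of a nitrile sulfide to an imine.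

How high is the barrier to this step? In which kind of energy is it counted, and from which starting point? To begin, what follows is electronic energy at ωB97M-V/def2-TZVP on geometries from B3LYP-D3(BJ)/def2-SVP in the gas phase, with each barrier counted from the separated molecules, wherever nothing else is named. The calculation finds a 3.8 kcal/mol barrier in electronic energy above the separated molecules at ωB97M-V/def2-TZVP//B3LYP-D3(BJ)/def2-SVP in the gas phase. The next entry on the ladder of energies is a 4.7 kcal/mol barrier in electronic energy with zero-point energy above the separated molecules at ωB97M-V/def2-TZVP//B3LYP-D3(BJ)/def2-SVP in the gas phase. Thermal terms then bring a 4.2 kcal/mol barrier in enthalpy above the separated molecules at ωB97M-V/def2-TZVP//B3LYP-D3(BJ)/def2-SVP in the gas phase.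

The free energy of activation is the difference in Gibbs energy between the saddle point and the starting state, with thermal motion included, at a chosen temperature and standard state. For this saddle point the computed value is an 18.5 kcal/mol barrier in free energy (harmonic, 1 atm) above the separated molecules at ωB97M-V/def2-TZVP//B3LYP-D3(BJ)/def2-SVP in the gas phase. The treatment of the low vibrational modes is a separate choice, and it gives a 19.4 kcal/mol barrier in free energy (low modes after Grimme, 1 atm) above the separated molecules at ωB97M-V/def2-TZVP//B3LYP-D3(BJ)/def2-SVP in the gas phase. The standard state is another choice, which gives a 16.6 kcal/mol barrier in free energy (harmonic, 1 M) above the separated molecules at ωB97M-V/def2-TZVP//B3LYP-D3(BJ)/def2-SVP in the gas phase. With both choices made, the value is a 17.5 kcal/mol barrier in free energy (low modes after Grimme, 1 M) above the separated molecules at ωB97M-V/def2-TZVP//B3LYP-D3(BJ)/def2-SVP in the gas phase.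

There remains the question of the zero. The reactant end of the path is a minimum of its own, where the two molecules lie together as a complex. The same saddle point carries a 13.7 kcal/mol barrier in electronic energy above the complex of the two partners at ωB97M-V/def2-TZVP//B3LYP-D3(BJ)/def2-SVP in the gas phase. Among the free energies, this zero gives a 15.3 kcal/mol barrier in free energy (low modes after Grimme, 1 M) above the complex of the two partners at ωB97M-V/def2-TZVP//B3LYP-D3(BJ)/def2-SVP in the gas phase. Counted from the complex of the two partners the barrier in electronic energy at B3LYP-D3(BJ)/def2-SVP in the gas phase is 12.1 kcal/mol higher than counted from the separated molecules. The depth of the complex is no sharp number here: in a double-zeta basis close partners borrow each other's basis functions, and that lowers both the complex and the transition state by a few kcal/mol against the separated molecules.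

The path ends at `CC(=O)C1=NS[C@H](c2ccccc2)N1C(F)(F)F`, a five-membered ring of one sulfur, two nitrogens and two carbons. The step has a -30.1 kcal/mol reaction energy in electronic energy between the minima at the two ends of the path at ωB97M-V/def2-TZVP//B3LYP-D3(BJ)/def2-SVP in the gas phase. The same path has a -19.3 kcal/mol reaction energy in electronic energy between the minima at the two ends of the path at B3LYP-D3(BJ)/def2-SVP in the gas phase.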